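In `COC(=O)[N-:7][N+:6](C)=[CH2:2].CC[C:3]#[C:1]C>>CC[C:3]1=[C:1](C)[N:7](C(=O)OC)[N:6](C)[CH2:2]1` the bonds to be made are C2-C3 and N7-C1, and those to be taken down in order are C2-N6 and C3-C1. As drawn, from left to right, this step is a 1,3-dipolar cycloaddition of an azomethine imine to an alkyne.

The azomethine imine `[CH2:2]=[N+:6](C)[N-:7]C(=O)OC` presents a chain of three atoms, C2, N6 and N7. C2 is a methylene end, bearing two hydrogens and doubly bonded to N6. N6 carries the formal positive charge and a methyl group, and a single bond links it to N7. N7 carries the formal negative charge and a methoxycarbonyl group, attached through the carbonyl carbon, and it bears no hydrogen. The two formal charges cancel, and the molecule as a whole is neutral.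

The alkyne `C[C:1]#[C:3]CC` has its triple bond between C3 and C1. C3 bears an ethyl group, C1 bears a methyl group, and neither carbon bears hydrogen. The two ends of the triple bond differ, and two pairings of ends can be drawn. The reaction as drawn takes one of them: the methylene end C2 bonds to C3, the carbon with the ethyl group, and N7 bonds to C1, the carbon with the methyl group. C2-N6 drops to a single bond, and C3-C1 drops to a double bond. The nitrogen-nitrogen single bond and the ester group stand on both sides of the reaction as drawn.

The product `CC[C:3]1=[C:1](C)[N:7](C(=O)OC)[N:6](C)[CH2:2]1` contains a new five-membered ring of C2, C3, C1, N7 and N6. Neither nitrogen carries a formal charge now. C2 is a ring methylene between N6 and C3, and the ring double bond joins the carbon with the ethyl group to the carbon with the methyl group.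

Counted from the separated molecules; in this class two molecules meet at the saddle point; all at B3LYP-D3(BJ)/def2-SVP, geometries and harmonic frequencies too, as ideal gases at 298.15 K and 1 atm each. Added here are the changes in zero-point energy and thermal enthalpy and the entropy term, which is minus the temperature times the change in entropy. In electronic energy 3.2 kcal/mol, in free energy 18.8 kcal/mol: this reaction's correction comes to +15.6 kcal/mol. The entropy term alone comes to +14.9 kcal/mol: at the saddle point two molecules move as one unit, and free motion has turned into vibration. Over 54 counted reactions of the class: a median of +13.2 kcal/mol, +11.7 kcal/mol to +15.0 kcal/mol for four in five; here it lies over that range. For a further reaction of the class: its electronic barrier plus 13.2 kcal/mol, margin 1.8 kcal/mol: enough in at least four of five counted reactions. For this reaction the sum is 16.4 kcal/mol, the computed barrier 18.8 kcal/mol: a gap of 2.4 kcal/mol, outside the margin.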